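`CC[N:5]=[N+:3]=[N-:6].C[C:9](C1CCC1)=[CH2:1]`

Start with the ring: N5, N3, N6, C1 and C9, three atoms from the azide and two from the alkene. The reaction as drawn is `CC[N:5]=[N+:3]=[N-:6].C[C:9](C1CCC1)=[CH2:1]>>CC[N:5]1[N:3]=[N:6][CH2:1][C@@:9]1(C)C1CCC1`.

As drawn, from left to right, this step is a 1,3-dipolar cycloaddition of an azide to an alkene.

As someone who wants to make this ring, I read the connections off the drawing. N5 carries the ethyl group and is joined to the central nitrogen, N3. N6 is the terminal nitrogen on the other side of N3. C1 is the bare methylene end of the alkene. C9 is the other alkene carbon, and it carries a methyl group and a cyclobutyl ring.

Two bonds form: N5-C9 and N6-C1. Walk round the new ring and you pass N5, N3, N6, C1 and C9, then come back to N5. The methylene carbon sits on the terminal nitrogen, and the substituted carbon sits on the nitrogen with the ethyl group. In the same step, N5-N3 drops to a single bond and C9-C1 drops to a single bond. Nothing leaves: every atom on the left is still there on the right. C9 becomes a stereocentre in the drawn product, with four different partners: N5, C1, the methyl group and the cyclobutyl ring.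

For planning, I want to know where the top of the path lies and how high it stands. The level is B3LYP-D3(BJ)/def2-SVP in the gas phase, the energies are given in electronic energy and a barrier is counted from the complex of the two partners, unless something else is named. The bond orders are of Wiberg's kind, in the IAO basis.

The atom pairs to watch are N5 with C9 and N6 with C1. In the calculation, once 2% of the stretch of the path in which the bonds change lies behind, the electronic energy at B3LYP-D3(BJ)/def2-SVP in the gas phase has come to 10.2 kcal/mol above the complex of the two partners; N5-C9 measures 2.52 Å (bond order 0.05), N6-C1 measures 2.63 Å (0.05).

Where does the transition state lie? 43% of the stretch of the path in which the bonds change lies before the transition state.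

How high does it stand? The calculation puts there a barrier that comes to 18.4 kcal/mol in electronic energy above the complex of the two partners at B3LYP-D3(BJ)/def2-SVP in the gas phase. Beside that figure stands a barrier that comes to 24.2 kcal/mol in electronic energy above the complex of the two partners at ωB97M-V/def2-TZVP//B3LYP-D3(BJ)/def2-SVP in the gas phase.

How far have the two forming bonds come at that point? The two forming bonds have made 34% of their change in bond order at the transition state, on average: by that measure (under 40% early, over 60% late) it is early; where it lies on the way, in per cent of the stretch, is another measure. Along the path the bonds change in one stage.

Look again at the computed N5-C9 and N6-C1, the two bonds that close the ring: once 96% of the stretch of the path in which the bonds change lies behind, the electronic energy at B3LYP-D3(BJ)/def2-SVP in the gas phase has come to 10.4 kcal/mol below the complex of the two partners; N5-C9 measures 1.67 Å (bond order 0.83), N6-C1 measures 1.52 Å (0.97). From the point at 96% of that stretch the energy has 12.4 kcal/mol yet to fall to the minimum at the product end of the path. This step comes with a -22.8 kcal/mol reaction energy in electronic energy between the minima at the two ends of the path at B3LYP-D3(BJ)/def2-SVP in the gas phase.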